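`O=[N+]([O-])c1ccc([C:6](/[CH:1]=[CH:5]\[CH3:2])=[O:9])cc1>>O=[N+]([O-])c1ccc(/[C:6](=[CH:1]/[CH:5]=[CH2:2])[OH:9])cc1`

`COc1ccc([C:6](/[CH:1]=[CH:5]\[CH3:2])=[O:9])cc1>>COc1ccc(/[C:6](=[CH:1]/[CH:5]=[CH2:2])[OH:9])cc1`

One class holds both reactions shown: taken from left to right as drawn, either one is a [1,5] sigmatropic shift of hydrogen from a methyl group, cis to the carbonyl group, to the oxygen of an enone or enal, giving a dienol.

Both reactions have the same six named atoms, C2, C5, C1, C6, O9 and H2, and the carbon chain from C2 to C6, with O9 on C6, stays whole on both sides. On the left-hand side, the 4-nitrophenyl member and the 4-methoxyphenyl member are each an enone, with C2 as a methyl group on C5 and O9 as the carbonyl oxygen on C6. On the right-hand side, each is a dienol, with C2 as a methylene end and O9 as a hydroxyl group on C6. The right-hand side has the H2-O9 bond, which the left-hand side lacks, and the H2-C2 bond is gone. C2-C5 rises to a double bond, and so does C1-C6. C5-C1 drops to a single bond, and so does C6-O9. The one group changed is the aryl group on C6: a 4-nitrophenyl group in the 4-nitrophenyl member, a 4-methoxyphenyl group in the 4-methoxyphenyl member. On both sides this ring stands directly on C6, an atom whose bonds change. The nitro group or the methoxy group sits further off, at the ring carbon opposite the one bonded to C6.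

What is compared throughout is the electronic reaction energy in the gas phase; which member has the lower, that is the more negative, reaction energy is said only for differences above 1.0 kcal/mol; a reaction energy is, for both members, the difference between the reactant and the product, each at its lowest located minimum, left-hand side subtracted from right-hand side; the four numbers rest on the structures optimised at B3LYP-D3(BJ)/def2-SVP.

At B3LYP-D3(BJ)/def2-SVP the 4-nitrophenyl member shows a reaction energy of 8.4 kcal/mol, the 4-methoxyphenyl member one of 10.7 kcal/mol, so that the 4-nitrophenyl member lies 2.3 kcal/mol lower.

At ωB97M-V/def2-TZVP, 8.9 kcal/mol is computed as the reaction energy of the 4-nitrophenyl member, 10.5 kcal/mol as that of the 4-methoxyphenyl member; the 4-nitrophenyl member's reaction energy is the lower of the two, by 1.6 kcal/mol.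

Run the 4-methoxyphenyl member's reaction forwards and the 4-nitrophenyl member's backwards, on paper: the energy of that exchange is the 4-methoxyphenyl member's reaction energy less the 4-nitrophenyl member's.

The step from B3LYP-D3(BJ)/def2-SVP to ωB97M-V/def2-TZVP changes the reaction energy of the 4-nitrophenyl member by +0.5 kcal/mol and that of the 4-methoxyphenyl member by -0.2 kcal/mol; the difference between the two changes by 0.7 kcal/mol, from +2.3 kcal/mol to +1.6 kcal/mol.

For this class the count runs over 148 pairs, which draw on 120 reactions: the median sizes are 0.8 kcal/mol for the shift of a reaction energy and 0.6 kcal/mol for the change of a difference; in eight pairs out of ten the change stays at 1.2 kcal/mol or less; a lower member is named at B3LYP-D3(BJ)/def2-SVP in 89 pairs; at ωB97M-V/def2-TZVP that member stays lower in 65, gives way in 1, and the call is too close in 23; the pairs counted for the class include this pair.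

In the case of one more pair from this class, no correction is applied: the difference at B3LYP-D3(BJ)/def2-SVP is taken over at ωB97M-V/def2-TZVP, and eight times out of ten that misses by 1.2 kcal/mol or less; the ranking is kept in 65 of 89 ranked pairs; a difference changes by 0.6 kcal/mol in the median, a reaction energy on its own shifts by 0.8 kcal/mol: more, though not twice as much; the counts compare one setting with the other and give no verdict on either level.

The rule, applied to this pair, misses by 0.7 kcal/mol, within the 1.2 kcal/mol allowed; at B3LYP-D3(BJ)/def2-SVP as at ωB97M-V/def2-TZVP, the lower reaction energy belongs to the 4-nitrophenyl member.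

How often such an estimate holds was counted on some computed cases of the class; for further cases it may hold less often.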